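`COC[C:7](=[CH2:8])[CH2:1][N+:3](C)(C)[O-:4]`

C8-O4 must form. C1-N3 must break. That is the core of the job, so I start there. The reactant is `COC[C:7](=[CH2:8])[CH2:1][N+:3](C)(C)[O-:4]`. I read it atom by atom. N3 bears the positive charge and O4 the negative one. N3 also holds two methyl groups and the methylene carbon C1. C1 is bonded to C7. C7 carries a methoxymethyl group and a double bond to the terminal methylene carbon C8. The product is `COC[C:7]([CH2:8][O:4][N:3](C)C)=[CH2:1]`. There O4 is bonded to C8, and it keeps N3 as its neighbour. N3 has lost its charge, and so has O4. The double bond has moved. C7-C1 rises to a double bond. C8-C7 drops to a single bond. The methoxymethyl group stays on C7 through all of this, and the two methyl groups stay on N3. That makes four bond changes to follow, and I commit to that list.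

Now the open questions. Where on the path does the transition state lie? How high is it? Do C8-O4 and C1-N3 change together, or one after the other? And does the path stop anywhere on the way, or run through in one go?

I need my terms fixed before I touch a number. Bond orders are Wiberg bond orders in the IAO basis. For the energies, barriers are counted from the minimum at the reactant end of the path; unless something else is named they are given in electronic energy, in the gas phase, at B3LYP-D3(BJ)/def2-SVP.

I go straight to the region of the crest. Two things to look at there: how long C8-O4 and C1-N3 are, and what bond order each one has. At 50% of the stretch of the path in which the bonds change the electronic energy at B3LYP-D3(BJ)/def2-SVP in the gas phase is 12.4 kcal/mol above the minimum at the reactant end of the path, with C8-O4 at 2.18 Å (bond order 0.31), C1-N3 at 2.17 Å (0.34).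

Now the height of the climb. The calculation gives the step a 12.4 kcal/mol barrier in electronic energy above the minimum at the reactant end of the path at B3LYP-D3(BJ)/def2-SVP in the gas phase. Beside it stands a 23.4 kcal/mol barrier in electronic energy above the minimum at the reactant end of the path at ωB97M-V/def2-TZVP//B3LYP-D3(BJ)/def2-SVP in the gas phase.

Where does the crest lie? The transition state comes at 51% of the stretch of the path in which the bonds change. I want its character too. Judged by how far the bond changes have come, the transition state is central.

Next I set the two bonds against each other at the saddle point. Which one has come further? C1-N3 is further along than C8-O4 at the transition state. I take the whole path now. Along the path C8-O4 lags behind C1-N3. Where does each bond reach the middle of its change? C1-N3 reaches half of its change at 39% of the stretch of the path in which the bonds change, and C8-O4 reaches half of its change at 65% of that stretch. Is there a stop on the way? The path has a single stage.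

One stretch remains. I walk on towards the product end and look at the same two bonds once more: O4 on C8, and N3 parted from C1. What do the atoms show there, and where does the energy stand? At 98% of the stretch of the path in which the bonds change the electronic energy at B3LYP-D3(BJ)/def2-SVP in the gas phase is 1.5 kcal/mol below the minimum at the reactant end of the path, with C8-O4 at 1.48 Å (bond order 0.89), C1-N3 at 2.56 Å (0.04).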